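What can I work out from the structures alone for this step: `COC(=O)[C@@:6]12C[C@@](C)(F)[C@@H:4]([CH:1]=[CH:7]1)[O:8][C:3]2=O>>COC(=O)[C:6]1=[CH:7][CH:1]=[CH:4][C@](C)(F)C1.O=[C:3]=[O:8]`?

Seeing only these structures, the forecaster thought that the bridge would leave whole as carbon dioxide, while the remaining six-membered ring would become a conjugated diene. The step drawn here, read from left to right, is a retro-Diels-Alder loss of carbon dioxide from the bicyclic adduct of a 2-pyrone and an alkene.

Now read the drawing with me, atom by atom. C6 carries the ester group and is bonded to C3, the carbonyl carbon of the bridge. C3 is bonded to O8, and O8 is bonded to C4. C4 and C6 are the two bridgehead atoms. On one side C1 and C7 form the double bond between them; on the other side a methylene group and the carbon bearing the methyl group and the fluorine link them. On the way to the products C6-C3 and C4-O8 break, C7-C1 drops to a single bond, C6-C7 and C1-C4 rise to double bonds, and O8-C3 rises to a double bond.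

Three questions remain: how long the two breaking bonds are at the transition state, where that point lies on the path, and how high the barrier stands.

On the lengths, the forecaster reasoned that the carbon-oxygen bond was the more polar and the shorter of the two. It reasoned that the carbonyl carbon C3 would readily take on carboxylate-like character. The forecaster argued that the ester group on C6 would ease the lengthening of C6-C3. It expected C4-O8 to be stretched at the transition state and C6-C3 to be somewhat longer. The forecaster judged the diene with its conjugated ester and the carbon dioxide to be stable products, so it expected a central transition state. The forecaster argued that carbon dioxide would be a very good fragment to lose, and that this should pull down what would otherwise be a very high cost of breaking bonds. It guessed its figure for the barrier from that balance.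

Now the calculation, one question at a time. Take the carbon-carbon bond: the optimised structures have a C6-C3 distance of 1.54 Å at the reactant end of the path and a C6-C3 distance of 1.85 Å at the transition state. The forecast of 2.25 Å for C6-C3 was 0.40 Å too long. The carbon-oxygen bond comes next, and the calculation has a C4-O8 distance of 1.45 Å at the reactant end of the path and a C4-O8 distance of 2.10 Å at the transition state. The forecast of 2.05 Å for C4-O8 was 0.05 Å too short, which counts as a hit.

The saddle point carries a single imaginary frequency of 555i cm-1. C6-C3 makes up 68% of the stretching of the two breaking bonds in the imaginary mode, and C4-O8 makes up 32% of the stretching of the two breaking bonds in the imaginary mode.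

For the next question we need bond orders, and the bond orders are of Wiberg's kind, in the IAO basis and the charges are IAO charges, at B3LYP-D3(BJ)/def2-SVP. The transition state shows a bond order of 0.53 for C6-C3 at the transition state and a bond order of 0.30 for C4-O8. Along the carbon chain that becomes the diene, the same point has a bond order of 1.24 for C6-C7, a bond order of 1.41 for C1-C4 and a bond order of 1.47 for C7-C1. The departing fragment has a bond order of 1.51 for O8-C3. Put as progress, C6-C3 has made 41% of its change in bond order, and C4-O8 has made 67% of its change in bond order. On average the two breaking bonds stand at 54% of their change in bond order. The blind forecast that the transition state would be central holds: this is a central transition state. Along the path the bonds change in one stage, and along the path C6-C3 lags behind C4-O8.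

That leaves the energies. The level is ωB97M-V/def2-TZVP//B3LYP-D3(BJ)/def2-SVP in the gas phase and the energies are given in electronic energy, unless something else is named; a barrier is counted from the reactant at its lowest located minimum. For the step as a whole the calculation has a -6.7 kcal/mol reaction energy in electronic energy between the separate, relaxed molecules of the two sides at ωB97M-V/def2-TZVP//B3LYP-D3(BJ)/def2-SVP in the gas phase. The climb to the transition state comes out as a barrier of 36.9 kcal/mol in electronic energy above the reactant at its lowest located minimum at ωB97M-V/def2-TZVP//B3LYP-D3(BJ)/def2-SVP in the gas phase. The blind forecast of 33.0 kcal/mol for the barrier in electronic energy above the reactant at its lowest located minimum at ωB97M-V/def2-TZVP//B3LYP-D3(BJ)/def2-SVP in the gas phase was 3.9 kcal/mol too low.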